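How do I read this step, `C[B:5](C)[C@H:3]1[CH:4]=[CH:1][CH:8]=[C:9]1c1ccccc1F>>C[B:5](C)[C@@H:4]1[CH:3]=[C:9](c2ccccc2F)[CH:8]=[CH:1]1`, and what do I allow for on its barrier?

The step drawn here, read from left to right, is a [1,5]-sigmatropic shift of a boryl group around a cyclopentadiene ring.

Two bonds to boron have to change: B5-C4 forms and B5-C3 breaks. The other four changes lie within the ring. C3-C9 rises to a double bond, C1-C8 rises to a double bond, C4-C1 drops to a single bond, and C8-C9 drops to a single bond.

Now look at where these bonds sit in the reactant. It has a five-membered carbon ring, and C3 is its one saturated atom, holding a hydrogen and the boron B5. The ring continues from C3 through C4, C1, C8 and C9, and C9 closes it by its bond back to C3. The two ring double bonds are C4-C1 and C8-C9, and the single bond C1-C8 joins them. C4, C1 and C8 each bear one hydrogen. C9 bears no hydrogen; it carries a phenyl ring with a fluorine in the ortho position.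

B5 has three neighbours in the reactant: two methyl groups and C3. The atom that receives it is C4, the ring neighbour of C3 that bears a hydrogen. The other ring neighbour of C3 is C9, the atom with the aryl group.

The product keeps the five-membered ring. New in it is a saturated C4, which holds its hydrogen and B5, along with the double bonds C3-C9 and C1-C8. C3 now bears a hydrogen alone, and its double bond runs to the aryl-bearing C9.

Both barriers are electronic energies in the gas phase, counted from the reactant at its lowest located minimum, on geometries from B3LYP-D3(BJ)/def2-SVP. This step's barrier reads 4.2 kcal/mol at M06-2X/def2-TZVP and 4.7 kcal/mol at ωB97M-V/def2-TZVP, a move by +0.5 kcal/mol. The class's own record, 38 steps computed alike: a median move of +0.7 kcal/mol, eight of ten from 0.0 kcal/mol to +0.9 kcal/mol: this step lies inside that span. What to allow for on a next step of this class computed alike: 0.7 kcal/mol around the barrier at M06-2X/def2-TZVP with the class's median added, as in eight of ten or more of these steps. This step's own sum, 4.9 kcal/mol, misses its barrier at ωB97M-V/def2-TZVP by 0.2 kcal/mol: within the allowance; taken as it is, the barrier at M06-2X/def2-TZVP misses that at ωB97M-V/def2-TZVP by 0.5 kcal/mol; this step is one of the 38 steps counted.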